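`[CH3:4][OH:6].CC(C)C[C:5](C(F)(F)F)=[O:9]`

The carbonyl carbon C5 of the ketone carries a trifluoromethyl group in both members, and its second group is the one that varies: isobutyl in `CC(C)CC(=O)C(F)(F)F`, 1,3-dioxolan-2-yl in `O=C(C1OCCO1)C(F)(F)F`. The partner is methanol, `[CH3:4][OH:6]`, with H4 on C4 and H6 on O6. For the isobutyl member the reaction as drawn is `[CH3:4][OH:6].CC(C)C[C:5](C(F)(F)F)=[O:9]>>[CH2:4]=[O:6].CC(C)C[C@@H:5](C(F)(F)F)[OH:9]`. H4 passes from C4 to C5 and H6 passes from O6 to O9: H4-C5 and H6-O9 form, H4-C4 and O6-H6 break. C5-O9 drops to a single bond and C4-O6 rises to a double bond. The varied group stands directly on C5, an atom that gains a bond; in the 1,3-dioxolan-2-yl member the carbon attached to C5 bears two ring oxygens, and in the isobutyl member it is a methylene.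

The forecaster reasoned that the barrier would fall as C5 grew more electrophilic and as O9 could better carry its incipient negative charge. It expected the two oxygens of the dioxolanyl group to pull electron density out of the carbonyl inductively and to ease the negative charge on O9. The isobutyl chain should donate electron density, with the opposite effect on both counts. Two withdrawing groups flanking the carbonyl should destabilise the ketone in its ground state. The forecaster expected the 1,3-dioxolan-2-yl member to have the lower barrier, and it guessed the gap between the two members.

Barriers are counted from the separated molecules; unless something else is named they are given in electronic energy, in the gas phase, at ωB97M-V/def2-TZVP//B3LYP-D3(BJ)/def2-SVP. On the order of the two members, the blind forecast that the 1,3-dioxolan-2-yl member would have the lower barrier holds: the barrier in electronic energy above the separated molecules at ωB97M-V/def2-TZVP//B3LYP-D3(BJ)/def2-SVP in the gas phase for the 1,3-dioxolan-2-yl member, 23.6 kcal/mol, is lower than that for the isobutyl member, 29.7 kcal/mol. The blind forecast of 3.0 kcal/mol for the gap by which the 1,3-dioxolan-2-yl member would lie below the other, both barriers taken in electronic energy above the separated molecules at ωB97M-V/def2-TZVP//B3LYP-D3(BJ)/def2-SVP in the gas phase, came out 3.1 kcal/mol too small. In the calculation, the barrier in electronic energy above the separated molecules at ωB97M-V/def2-TZVP//B3LYP-D3(BJ)/def2-SVP in the gas phase of the isobutyl member lies 6.1 kcal/mol above that of the 1,3-dioxolan-2-yl member.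

By bond order is meant the Wiberg bond order in the IAO basis, at B3LYP-D3(BJ)/def2-SVP. The transition state is central in both members. The varied group stands on C5. The next bonds to ask about are H4-C5 and H4-C4. The optimised structure has lengths of 1.34 Å for H4-C5 and 1.20 Å for H6-O9 and 1.35 Å for H4-C4 and 1.18 Å for O6-H6 at the transition state of the isobutyl member. Beside it stands the structure with lengths of 1.33 Å for H4-C5 and 1.25 Å for H6-O9 and 1.36 Å for H4-C4 and 1.14 Å for O6-H6 at the transition state of the 1,3-dioxolan-2-yl member. The two members are about the same in the H4-C5 distance, the H4-C4 distance, the share of its change in bond order that H4-C5 has made, the share of its change in bond order that H6-O9 has made, the share of its change in bond order that H4-C4 has made and the share of its change in bond order that O6-H6 has made, all at the transition state. The hydrogen H6 comes next, starting at its new partner. At O9, H6-O9 at the transition state of the 1,3-dioxolan-2-yl member, 1.25 Å, is longer than that bond at the transition state of the isobutyl member, 1.20 Å. At O6, O6-H6 at the transition state of the 1,3-dioxolan-2-yl member, 1.14 Å, is shorter than that bond at the transition state of the isobutyl member, 1.18 Å. How evenly the bonds change within each member is the next question. At the transition state of the isobutyl member, H4-C5, H6-O9, H4-C4 and O6-H6 are about equally far along. H6-O9 and O6-H6 are about equally far along at the transition state of the 1,3-dioxolan-2-yl member, and H4-C4 and H4-C5 are about equally far along at the transition state of the 1,3-dioxolan-2-yl member. At the end of the path, the reaction energy in electronic energy between the separate, relaxed molecules of the two sides at ωB97M-V/def2-TZVP//B3LYP-D3(BJ)/def2-SVP in the gas phase for the 1,3-dioxolan-2-yl member, -6.5 kcal/mol, is lower than that for the isobutyl member, 0.7 kcal/mol. Taken at the geometry's own level, the barrier in electronic energy above the separated molecules at B3LYP-D3(BJ)/def2-SVP in the gas phase for the isobutyl member, 19.9 kcal/mol, is higher than that for the 1,3-dioxolan-2-yl member, 13.8 kcal/mol.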